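I start with what is drawn. The diene is `N#Cc1ccoc1`, with labels `N#C[c:4]1[cH:5][cH:3]o[cH:6]1`. It is a five-membered ring with one oxygen. C3 and C6 are the two carbons next to that oxygen. C4 carries the cyano group and is bonded to C6. C5 carries only hydrogen and is bonded to C3. The other molecule is `C=CC=O`, with labels `O=C[CH:2]=[CH2:7]`. C2 bears the aldehyde group. C7 is the methylene end.

Now the product, `N#C[C:4]1=[CH:5][C@H:3]2O[C@@H:6]1[C@@H:2](C=O)[CH2:7]2`. I read off what must happen. C3-C7 forms. C6-C2 forms. So the aldehyde-bearing carbon ends up next to the carbon that neighbours the cyano-bearing C4. C5-C4 rises to a double bond. C3-C5 drops to a single bond. C4-C6 drops to a single bond. C7-C2 drops to a single bond. The oxygen stays bonded to C3 and C6 and becomes a bridge.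

At the saddle point the reacting atoms C3, C5, C4, C6, C2 and C7 form a ring of six atoms. The arrangement is endo, and the aldehyde partner is s-cis.

I need an energy convention before going on. For everything below, the level is B3LYP-D3(BJ)/def2-SVP in the gas phase and the energies are given in electronic energy, unless something else is named; a barrier is counted from the separated molecules. The other levels are single points on the geometries found there.

My questions are these. How high is the barrier at the geometry's own level? What do the other levels say for the same step? How does the reaction energy come out at each?

Barriers come before anything else. In the calculation, on the geometries optimised at B3LYP-D3(BJ)/def2-SVP, the saddle point's and those of the minima on both sides, the barrier in electronic energy above the separated molecules in the gas phase comes to 14.9 kcal/mol at B3LYP-D3(BJ)/def2-SVP, 23.4 kcal/mol at B3LYP/def2-SVP and 21.6 kcal/mol at ωB97X-D/def2-TZVP.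

Next, the reaction energies, level by level. The geometry's own level yields a reaction energy in electronic energy between the separate, relaxed molecules of the two sides at B3LYP-D3(BJ)/def2-SVP in the gas phase that comes to -8.5 kcal/mol. With the dispersion term left out, I find a reaction energy in electronic energy between the separate, relaxed molecules of the two sides at B3LYP/def2-SVP//B3LYP-D3(BJ)/def2-SVP in the gas phase that comes to -0.6 kcal/mol. The third level returns a reaction energy in electronic energy between the separate, relaxed molecules of the two sides at ωB97X-D/def2-TZVP//B3LYP-D3(BJ)/def2-SVP in the gas phase that comes to -9.8 kcal/mol.

Now the shifts in the barrier. What does the dispersion term do? Here, at B3LYP-D3(BJ)/def2-SVP, in electronic energy, the D3(BJ) dispersion term lowers the barrier, counted from the separated molecules, by 8.5 kcal/mol. And the third level against the geometry's own? The computed answer: set against B3LYP-D3(BJ)/def2-SVP, ωB97X-D/def2-TZVP//B3LYP-D3(BJ)/def2-SVP raises the barrier, counted from the separated molecules, by 6.6 kcal/mol, both in electronic energy in the gas phase.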